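Question: which bonds change in `CCC[C:7]#[N+:6][S-:1].C[C:5]#[C:9]C=O>>CCC[c:7]1[n:6][s:1][c:5](C)[c:9]1C=O`, and how high is the barrier of this step?

One reactant, `CCC[C:7]#[N+:6][S-:1]`, carries a propyl group on C7. C7 is triple-bonded to N6, N6 bears a formal positive charge, and S1, bonded to N6 alone, bears a formal negative charge. The reacting part of this molecule is therefore a chain of three atoms, carbon, nitrogen and sulfur, with C7 and S1 as its two ends. The other reactant, `C[C:5]#[C:9]C=O`, has no formal charges and holds a carbon-carbon triple bond between C5 and C9. C5 bears a methyl group and C9 bears an aldehyde group, so the two ends of this triple bond carry different groups.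

The two ends of the chain can meet the two alkyne carbons in two ways: C7 to C9 with S1 to C5, or C7 to C5 with S1 to C9. The product `CCC[c:7]1[n:6][s:1][c:5](C)[c:9]1C=O` shows the first of these. There the propyl-bearing C7 stands next to the aldehyde-bearing C9, and S1 stands next to the methyl-bearing C5. The product ring has five atoms: S1, N6, C7, C9 and C5, and the formal charges on N6 and S1 are absent from it as drawn.

Atom by atom, C7 keeps its propyl group and N6 and takes on C9 as a new neighbour. C9 keeps its aldehyde group and C5 and takes on C7. C5 keeps its methyl group and takes on S1, and S1 keeps N6 and takes on C5. N6 stays between C7 and S1 and acquires no new neighbour. Two bonds form, C7-C9 and S1-C5, and no hydrogen moves. All of this happens in one step, so the question of height concerns one saddle point.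

Energies are electronic, at B3LYP-D3(BJ)/def2-SVP; the barrier is counted from the complex of the two partners; each number in a solvent rests on single points at the gas-phase geometries and is set against the gas phase; 0.5 kcal/mol or less counts as about the same. For this step the calculation gives a barrier of 14.4 kcal/mol in the gas phase. In acetonitrile the conductor-like model raises the barrier by 1.0 kcal/mol and SMD raises it by 1.0 kcal/mol. In toluene the conductor-like model raises the barrier by 0.5 kcal/mol and SMD raises it by 0.8 kcal/mol: the first counts as about the same as in the gas phase. Acetonitrile and toluene leave the barrier about where the other does, 0.5 kcal/mol apart, both in the conductor-like model. The charges are IAO charges. The labelled atoms are S1, N6 and C7 in `CCC[C:7]#[N+:6][S-:1]` and C5 and C9 in `C[C:5]#[C:9]C=O`: C7-C9 and S1-C5 form, and C7-N6 and C9-C5 go from triple bonds as drawn to bonds of the ring. At the transition state the labelled atoms bear about as much charge, signs aside, as at the reactant end of the path. Take 100 steps computed alike whose labelled atoms bear about as much charge, signs aside, at the transition state: acetonitrile in the conductor-like model lowers the barrier in 48 of them, leaves it about the same in 35 and raises it in 17; this step is among the 17 with the higher barrier; in SMD acetonitrile raises this step's barrier.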